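Look at what sits on the reacting atoms in `Cl[C:4]#[N+:5][O-:1].CO[C:3]1=[CH:6]CCC1=O>>CO[C@:3]12C(=O)CC[C@H:6]1[O:1][N:5]=[C:4]2Cl`. In the small partner, C4 carries a chlorine and is joined by a triple bond to N5, and N5 carries O1. The drawing puts a formal plus charge on N5 and a formal minus charge on O1, so this partner is neutral overall, with C4 at one end of a three-atom chain and O1 at the other. The second partner is a five-membered ring of carbons with one double bond, between C3 and C6. C3 carries a methoxy group and stands next to the ketone carbon. C6 carries one hydrogen and stands next to a ring methylene group, and a second methylene group links that one to the ketone carbon.

Now read across to the product. C4 is bonded to C3 there, and O1 is bonded to C6. So C4-C3 is a new bond, O1-C6 is a new bond, C3-C6 drops to a single bond, and C4-N5 drops to a double bond. The three-atom chain has bridged the old double bond with both its ends, and the product carries a new five-membered ring of O1, N5, C4, C3 and C6, fused to the old ring along C3-C6. C3 ends up bonded to the methoxy oxygen, the ketone carbon, C4 and C6, with no hydrogen on it. C6 ends up bonded to O1, C3, a methylene carbon and its one hydrogen. Both new bonds belong to this one step, and at its saddle point the reacting atoms form a ring of five atoms. What does it cost to get there?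

Energies are electronic, at B3LYP-D3(BJ)/def2-SVP; the barrier is counted from the complex of the two partners; each number in a solvent rests on single points at the gas-phase geometries and is set against the gas phase; 0.5 kcal/mol or less counts as about the same. This step has a barrier of 14.4 kcal/mol in the gas phase. The chlorine stays on C4 from reactant to product as drawn. With the conductor-like model, acetonitrile lowers the barrier by 0.7 kcal/mol; toluene lowers it by 0.4 kcal/mol: the second counts as about the same as in the gas phase. The methoxy group stays on C3 and the ketone carbon keeps its oxygen as drawn. With SMD, acetonitrile lowers the barrier by 1.0 kcal/mol; toluene leaves it unchanged to the tenth of a kcal/mol: the second counts as about the same as in the gas phase. For each solvent the two continuum models, the conductor-like one and SMD, give barriers within 0.5 kcal/mol of each other. The charges are IAO charges. The labelled atoms are C4, N5 and O1 of the chlorine-bearing partner and the two double-bonded ring carbons C3 and C6 of the other partner, and at them C4-C3 and O1-C6 form, C3-C6 drops to a single bond and C4-N5 drops to a double bond. Signs aside, the labelled atoms bear 0.29 e less charge at the transition state than at the reactant end of the path. Take 100 steps computed alike whose labelled atoms bear over 0.10 e less charge, signs aside, at the transition state: acetonitrile in the conductor-like model lowers the barrier in 31 of them, leaves it about the same in 35 and raises it in 34; this step is among the 31 with the lower barrier; in SMD acetonitrile lowers this step's barrier.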